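Student: What has to happen for these two molecules to become the ring on the right of the arrow?

Tutor: Two bonds have to be made in `COC(=O)[C:4]#[N+:5][S-:8].CC(=O)O[C:6]1=[CH:9]CCC1>>COC(=O)[C:4]1=[N:5][S:8][C@@H:9]2CCC[C@:6]12OC(C)=O`, and they are C4-C6 and S8-C9. Nothing is drawn as broken outright. As drawn, from left to right, this step is a 1,3-dipolar cycloaddition of a nitrile sulfide to an alkene.

Let us read the structures one at a time. In the left-hand molecule, C4 carries the methyl ester group and is triply bonded to N5. N5 bears a formal positive charge and is bonded to S8, which bears a formal negative charge. That gives a chain of three atoms, C4, N5 and S8, with a reactive end at each side. In the other molecule, C6 and C9 are joined by the double bond. C6 carries the acetate oxygen, and C9 carries one hydrogen. That alkene belongs to a ring of five carbons.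

Now the right-hand side. C4 is joined to C6 and S8 is joined to C9, so the atoms C4, N5, S8, C9 and C6 close a new ring. C4-N5 is drawn there as a double bond, C6-C9 drops to a single bond, and the formal charges on N5 and S8 are gone from the drawing. The ester group stays on C4 and the acetate oxygen stays on C6. The old carbon ring survives, and the product holds two five-membered rings that share one bond.

Two conventions come next. What follows is electronic energy at B3LYP-D3(BJ)/def2-SVP in the gas phase wherever nothing else is named, with each barrier counted from the complex of the two partners. Also, by bond order is meant the Wiberg bond order in the IAO basis, by charge the IAO charge.

Take C4-C6 and S8-C9 as the two distances to watch. At 27% of the stretch of the path in which the bonds change the electronic energy at B3LYP-D3(BJ)/def2-SVP in the gas phase is 13.5 kcal/mol above the complex of the two partners, with C4-C6 at 2.35 Å (bond order 0.20), S8-C9 at 2.73 Å (0.21).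

Where does the transition state lie? The transition state comes at 33% of the stretch of the path in which the bonds change, and judged by how far the bond changes have come, the transition state is early.

How high does it stand? At the top of the climb comes a barrier of 13.9 kcal/mol in electronic energy above the complex of the two partners at B3LYP-D3(BJ)/def2-SVP in the gas phase. Beside it stands a barrier of 15.1 kcal/mol in electronic energy above the complex of the two partners at ωB97M-V/def2-TZVP//B3LYP-D3(BJ)/def2-SVP in the gas phase. The path runs in one stage.

Return now to the atoms C4 and C6, and to S8 and C9. At 74% of the stretch of the path in which the bonds change the electronic energy at B3LYP-D3(BJ)/def2-SVP in the gas phase is 6.7 kcal/mol below the complex of the two partners, with C4-C6 at 1.74 Å (bond order 0.81), S8-C9 at 2.38 Å (0.74). Note that the point at 74% of that stretch is not the path's end: its energy stands 28.8 kcal/mol above the minimum at the product end of the path. The calculation finds a reaction energy in electronic energy between the minima at the two ends of the path at B3LYP-D3(BJ)/def2-SVP in the gas phase that comes to -35.5 kcal/mol. This step's reaction energy is better taken from ωB97M-V/def2-TZVP, which on the same geometries gives -49.6 kcal/mol.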